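`C/[N+:5]([CH2-:7])=[CH:1]\C#N.C/[CH:8]=[CH:6]/C#N`

Which bonds must you make, and which must you break, among C1, C6, C7 and C8? Read them off the step as drawn: `C/[N+:5]([CH2-:7])=[CH:1]\C#N.C/[CH:8]=[CH:6]/C#N>>C[N:5]1[CH2:7][C@H:8](C)[C@@H:6](C#N)[C@@H:1]1C#N`. The step drawn here, read from left to right, is a 1,3-dipolar cycloaddition of an azomethine ylide to an alkene. Start on the left, where you have two molecules. One of them, `[CH2-:7]/[N+:5](C)=[CH:1]/C#N`, is the ylide: N5 holds the formal positive charge and a double bond to C1, and C7, a methylene end, holds the formal negative charge. The other, `C/[CH:8]=[CH:6]/C#N`, is an alkene with a double bond between C6 and C8. What sits on its reacting atoms? C6 bears a cyano group and C8 a methyl group, trans to each other as drawn. C1 of the ylide bears a cyano group as well. Now, what is new on the right? C1-C6 forms, and C7-C8 forms. What is gone? C6-C8 drops to a single bond, and the carbon-nitrogen double bond at C1 of the ylide ends as a single bond too. No bond breaks outright, and no atom leaves. What do you have then? One molecule, `C[C@H:8]1[CH2:7][N:5](C)[C@@H:1](C#N)[C@@H:6]1C#N`, a pyrrolidine: a five-membered ring built from N5, C7, C8, C6 and C1. Neither formal charge remains. The two cyano groups now stand on adjacent ring carbons, and C1, C6 and C8 are each drawn as a stereocentre with a set configuration. In this class two molecules become one; each reaction energy is the difference between the separate, relaxed molecules of the two sides: what the product side has, less what the reactant side has; geometries, harmonic frequencies and energies are all computed at B3LYP-D3(BJ)/def2-SVP in the gas phase; free energies are for ideal gases at 298.15 K, each species at 1 atm. This step's reaction energy is -51.0 kcal/mol in electronic energy and -32.6 kcal/mol in free energy: a correction of +18.4 kcal/mol. Two molecules end as one, so free motion has turned into vibration: the entropy term alone comes to +14.6 kcal/mol; the remaining +3.8 kcal/mol of the correction comes from zero-point energy and thermal enthalpy. Across all classes, over 22,021 computed steps in which two molecules become one (none larger than 28 non-hydrogen atoms), the corrections centre on a median of +18.1 kcal/mol, with four in five between +16.1 kcal/mol and +19.7 kcal/mol; a step of an unknown class can go by this: add 18.1 kcal/mol to its electronic reaction energy, give or take 2.0 kcal/mol. That margin comes from the classes counted, most of them cycloadditions, and does not hold for every class: many steps that join two molecules add only about 15 kcal/mol. Counting this class alone, 449 steps give a median correction of +18.7 kcal/mol, four in five between +17.6 kcal/mol and +19.7 kcal/mol; this step lies inside that range. With the class known, add 18.7 kcal/mol to a further step's electronic reaction energy to get the one in free energy, with a margin of 1.1 kcal/mol (how far that range reaches from its median); a margin here is on the correction alone, not on the reaction energy's own accuracy. For this step the coarser estimate is -32.9 kcal/mol, the computed value -32.6 kcal/mol: 0.3 kcal/mol away, inside the coarser rule's margin of 2.0 kcal/mol. By the class's rule the estimate is -51.0 kcal/mol plus 18.7 kcal/mol, or -32.3 kcal/mol: a gap of 0.3 kcal/mol to the computed -32.6 kcal/mol, inside that rule's margin of 1.1 kcal/mol; on this step neither rule is the closer. This step's electronic reaction energy is better taken from ωB97M-V/def2-TZVP, which on the same geometries gives -60.0 kcal/mol.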